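Before any energy, what does the drawing itself settle? Take the formyl member as the model: `O=C[C:4]([CH:2]=[CH2:3])=[CH2:8].C/[N:7]=[CH:1]/C1OCCO1>>C[N:7]1[CH2:8][C:4](C=O)=[CH:2][CH2:3][C@@H:1]1C1OCCO1`. On the imine `C/[N:7]=[CH:1]/C1OCCO1`, N7 carries a methyl group and C1 carries the dioxolane ring, and these two groups stand on the reacting atoms in all four members. On the diene `[CH2:3]=[CH:2][C:4](=[CH2:8])C=O`, the two methylene ends are C3 and C8. C4 is bonded directly to C8, while C3 is reached from C4 only through C2. The group that varies stands on C4, so it sits beside one reacting end of the diene and further from the other.

What must change? C3-C1 forms and C8-N7 forms, closing a ring of six atoms. In the drawn product `C[N:7]1[CH2:8][C:4](C=O)=[CH:2][CH2:3][C@@H:1]1C1OCCO1`, C1-N7 drops to a single bond, C3-C2 drops to a single bond, C4-C8 drops to a single bond, and C2-C4 rises to a double bond. The group on C4 takes part in neither new bond and is still on C4 at the end.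

What, then, differs between the members? Only that group. The trifluoromethyl member starts from `[CH2:3]=[CH:2][C:4](=[CH2:8])C(F)(F)F`, the chloro member from `[CH2:3]=[CH:2][C:4](=[CH2:8])Cl` and the fluoro member from `[CH2:3]=[CH:2][C:4](=[CH2:8])F`. As drawn, they fall into two pairs. In the formyl and trifluoromethyl members a carbon atom of the group is bonded to C4; that carbon is double-bonded to oxygen in the one and holds three fluorine atoms in the other. In the chloro and fluoro members a single halogen atom is bonded to C4.

A drawing holds no energy, so two questions stay open: how high is each barrier, and what goes along with it? What would someone holding only these structures foresee? The forecaster reasoned that the imine would accept electrons and that the barrier would depend on how willingly the diene gave them up. It also argued that the group on C4 would have to tolerate positive character on the diene fragment. A chlorine should pull weakly and feed in a lone pair, and it was expected to give the lowest barrier. Fluorine was expected to sit a little higher, because its stronger pull should outweigh its lone-pair donation. The trifluoromethyl group should come next, since the forecaster reasoned that it would withdraw and donate nothing. The formyl group was expected to have the highest barrier, because conjugation should lower the diene's donor orbital and drain the carbons that must bond.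

Those are arguments, and a sceptic asks for the heights themselves. Here the level is ωB97M-V/def2-TZVP//B3LYP-D3(BJ)/def2-SVP in the gas phase, energies are told in electronic energy and a barrier is measured from the separated molecules, save where something else is named. Each member's transition state is the endo one; the exo paths are not compared here. The blind forecast that the barriers would rise in the order the chloro member, the fluoro member, the trifluoromethyl member and the formyl member does not hold: in rising order of the barrier in electronic energy above the separated molecules at ωB97M-V/def2-TZVP//B3LYP-D3(BJ)/def2-SVP in the gas phase: the formyl member, 18.5 kcal/mol; the trifluoromethyl member, 21.7 kcal/mol; the chloro member, 25.5 kcal/mol; the fluoro member, 27.8 kcal/mol. Across the four, the calculation reports a range of 9.3 kcal/mol between the lowest and the highest value of the barrier in electronic energy above the separated molecules at ωB97M-V/def2-TZVP//B3LYP-D3(BJ)/def2-SVP in the gas phase in the series.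

One quantity at a time, then. Does the reaction energy go along with the barrier here? In rising order of the reaction energy in electronic energy between the separate, relaxed molecules of the two sides at ωB97M-V/def2-TZVP//B3LYP-D3(BJ)/def2-SVP in the gas phase: the formyl member, -40.4 kcal/mol; the trifluoromethyl member, -39.1 kcal/mol; the chloro member, -36.9 kcal/mol; the fluoro member, -34.8 kcal/mol. Among the four members, the reaction energy between the separate, relaxed molecules of the two sides rises with the barrier in electronic energy above the separated molecules at ωB97M-V/def2-TZVP//B3LYP-D3(BJ)/def2-SVP in the gas phase.

Next comes the transition state itself. The bond orders are of Wiberg's kind, in the IAO basis, at B3LYP-D3(BJ)/def2-SVP. How far has C3-C1 come in each member? C3-C1 stands at 27% of its change in bond order at the transition state of the formyl member, and C3-C1 stands at 35% of its change in bond order at the transition state of the trifluoromethyl member. C3-C1 stands at 40% of its change in bond order at the transition state of the chloro member, and C3-C1 stands at 42% of its change in bond order at the transition state of the fluoro member. Does that share go along with the barrier? Among the four members, in every pair that differs in both, the lower barrier in electronic energy above the separated molecules at ωB97M-V/def2-TZVP//B3LYP-D3(BJ)/def2-SVP in the gas phase goes with the smaller share of its change in bond order that C3-C1 has made at the transition state; in two further pairs the barrier differs though that share does not.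

Now the other new bond, C8-N7, at the carbon beside C4. In rising order of the share of its change in bond order that C8-N7 has made at the transition state: the fluoro member, 37%, and the chloro member, 38%, and the trifluoromethyl member, 39%, about the same; the formyl member, 46%.

Can the two bonds be set against each other within one member? C8-N7 is further along than C3-C1 at the transition state of the formyl member, and C8-N7 and C3-C1 are about equally far along at the transition state of the trifluoromethyl member. At the transition state of the chloro member, C3-C1 and C8-N7 are about equally far along. How evenly do the two bonds change, member by member? In rising order of the synchronicity at the transition state: the formyl member, 0.75; the fluoro member, 0.94, and the trifluoromethyl member, 0.94, and the chloro member, 0.98, about the same. And where on the path does the saddle point lie? The transition state is early in all four members.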